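The job in `C[C:8](=[O:2])[CH:9]=[C:7]=[O:1].CC(C)[C:6]#[CH:5]>>CC(C)[c:6]1[c:7](=[O:1])[cH:9][c:8](C)[o:2][cH:5]1` comes down to two bonds that have to be made, O2-C5 and C7-C6, and no bond has to break outright, so the two molecules end up as one.

The step drawn here, read from left to right, is a [4+2] cycloaddition of an alpha-oxoketene with an alkyne to a 4H-pyran-4-one.

The oxoketene `C[C:8](=[O:2])[CH:9]=[C:7]=[O:1]` is a short open chain. A methyl group sits on C8. C8 carries the carbonyl oxygen O2 through a double bond and is joined by a single bond to C9, a carbon with one hydrogen. C9 is joined by a double bond to C7, and C7 carries O1 through a second double bond. So C7 has two double bonds and bears neither a hydrogen nor a carbon group of its own. The four atoms O2, C8, C9 and C7 form the stretch that reacts, with O2 at one end of it and C7 at the other.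

The alkyne `[CH:5]#[C:6]C(C)C` is a terminal one. C5 bears a single hydrogen, and C6 bears the isopropyl group. C5-C6 is the triple bond.

The two ends of the stretch meet the two alkyne carbons in a definite way: O2 goes to C5, the carbon with the hydrogen, and C7 goes to C6, the carbon with the isopropyl group. The new bond O2-C5 therefore forms at the unsubstituted end of the alkyne, and the new bond C7-C6 joins the ketene carbon to the substituted end.

The bonds in between have to shift. O2-C8 drops to a single bond. C8-C9 rises to a double bond. C9-C7 drops to a single bond. C5-C6 goes from a triple bond to a double bond. C7-O1 is drawn as a double bond on both sides of the arrow.

The product `C[c:8]1[cH:9][c:7](=[O:1])[c:6](C(C)C)[cH:5][o:2]1` contains a six-membered ring with one oxygen in it. Going round from O2, the ring runs through C5, C6, C7, C9 and C8 and back to O2. O1 stays outside the ring as the carbonyl oxygen on C7. The isopropyl group stays on C6, right next to that carbonyl carbon. The methyl group stays on C8, and C5 and C9 each keep their one hydrogen.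

Counted from the complex of the two partners, the energies are electronic, at B3LYP-D3(BJ)/def2-SVP in the gas phase; how far a bond has come is measured by the share made of its change in Wiberg bond order from end to end of the path. This step's barrier is 20.1 kcal/mol and its reaction energy -59.0 kcal/mol. At the saddle point O2-C5 measures 2.20 Å (bond order 0.19) and C7-C6 measures 2.12 Å (bond order 0.32). There the two forming bonds have come 24% of their way on the mean; in its class, 286 steps computed alike, the median is 24% and eight of ten lie between 15% and 27%: this step lies inside that span. Up to a reaction energy of -58.4 kcal/mol, their median, these steps make up the more downhill half, with saddle points at a median of 23%; the other half at 25%: in this class the bonds have come less far at the saddle points of the more downhill steps; this step is of the more downhill half. From class to class: of the 159 classes computed alike, the third whose median reaction energies are the most downhill (-108.0 kcal/mol to -34.6 kcal/mol) has its classes' saddle points at a median of 26%, the middle third 39%, the third at the uphill end (-9.5 kcal/mol to +38.3 kcal/mol) 51%; this step's class, at -58.4 kcal/mol, is of the first third; for related steps textbooks know this direction, the more downhill the earlier the saddle point, as the Hammond postulate. In 0 of every 100 steps of this step's class the bond that stands in O2-C5's place is further along at the saddle point than the one in C7-C6's, in 66 the other way round; in 34 the two are level or no call can be made; for this step no call can be made. Within 9 points of the median of this step's class: there lie eight of ten or more of its steps, and so much a next step of the class has to allow for; less far the more downhill that next step is.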